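Take `COC(=O)C[N:2]=[N+:7]=[N-:5]` and `COC(=O)O[CH:8]=[CH2:4]`: which nitrogen of the azide ends up on the carbon that carries the carbonate oxygen?

Read the azide along its chain with me. N2 carries the methylene and the ester group, N7 stands in the middle, and N5 is the terminal nitrogen. Now read the alkene. C8 bears the carbonate oxygen, and C4 is the bare methylene end, joined to C8 by the double bond. What has to happen? Each end of the azide chain must take one end of the alkene, and a ring of five atoms closes: N2, N7, N5 and the two carbons. How many ways can that go? Two, and you tell them apart by following C8.

The path called substituted carbon at terminal nitrogen is drawn `COC(=O)C[N:2]=[N+:7]=[N-:5].COC(=O)O[CH:8]=[CH2:4]>>COC(=O)C[N:2]1[N:7]=[N:5][C@H:8](OC(=O)OC)[CH2:4]1`. Here N2-C4 forms, N5-C8 forms, and the ring product is `COC(=O)CN1C[C@@H](OC(=O)OC)N=N1`. The path called substituted carbon at substituted nitrogen is drawn `COC(=O)C[N:2]=[N+:7]=[N-:5].COC(=O)O[CH:8]=[CH2:4]>>COC(=O)C[N:2]1[N:7]=[N:5][CH2:4][C@H:8]1OC(=O)OC`. Here N2-C8 forms, N5-C4 forms, and the ring product is `COC(=O)C[N:2]1[N:7]=[N:5][CH2:4][C@H:8]1OC(=O)OC`. In both drawings, C4-C8 drops to a single bond and N2-N7 drops to a single bond. Notice what stays put: the ester group on the chain and the carbonate group ride along untouched, and the same atoms make up the ring each time. The two products differ in which carbon sits next to which nitrogen. That is all the drawing tells you, and the rest needs the calculation.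

Three questions stand open. What does each transition state look like? How high is each barrier? And what sets the two transition states apart?

Start with the shape: on both paths the reacting atoms form a ring of five atoms at the transition state. One convention for what comes next: the charges are IAO charges and the bond orders are of Wiberg's kind, in the IAO basis, at B3LYP-D3(BJ)/def2-SVP.

Take the path with the substituted carbon at terminal nitrogen. How far have its new bonds come? N2-C4 has made 38% of its change in bond order at the transition state of the substituted carbon at terminal nitrogen path, and N5-C8 has made 36% of its change in bond order. Put as a plain statement, at the transition state of the substituted carbon at terminal nitrogen path, N2-C4 and N5-C8 are about equally far along. Now ask the same of the path with the substituted carbon at substituted nitrogen. N2-C8 has made 31% of its change in bond order at the transition state of the substituted carbon at substituted nitrogen path, and N5-C4 has made 40% of its change in bond order.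

Now for the question of height. Energies are given in electronic energy at ωB97M-V/def2-TZVP//B3LYP-D3(BJ)/def2-SVP in the gas phase and a barrier is counted from the separated molecules, unless something else is named. Set the two paths side by side, and in the calculation going from the substituted carbon at substituted nitrogen path to the substituted carbon at terminal nitrogen path raises the barrier in electronic energy above the separated molecules at ωB97M-V/def2-TZVP//B3LYP-D3(BJ)/def2-SVP in the gas phase by 6.7 kcal/mol, from 15.7 kcal/mol to 22.4 kcal/mol. Which path does the calculation single out? The substituted carbon at substituted nitrogen path is favoured over the substituted carbon at terminal nitrogen path, of the paths computed.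

What sets the two transition states apart? Look at the nitrogen atoms that take the new bonds. At N2, the charge on N2 at the transition state of the substituted carbon at terminal nitrogen path, -0.19 e, is more positive than that at the transition state of the substituted carbon at substituted nitrogen path, -0.22 e. At N5, the charge on N5 at the transition state of the substituted carbon at substituted nitrogen path, -0.16 e, and that at the transition state of the substituted carbon at terminal nitrogen path, -0.17 e, are about the same. And the two carbons of the alkene? The calculation shows C8 with a charge of 0.08 e at the transition state of the substituted carbon at substituted nitrogen path and C4 with a charge of -0.31 e. Beside them stand C8 with a charge of 0.03 e at the transition state of the substituted carbon at terminal nitrogen path and C4 with a charge of -0.29 e.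

Where along the way do these two saddle points stand? The transition state is early in both paths. And what of the two rings at the far end of each path? The reaction energy in electronic energy between the separate, relaxed molecules of the two sides at ωB97M-V/def2-TZVP//B3LYP-D3(BJ)/def2-SVP in the gas phase on the substituted carbon at substituted nitrogen path, -37.4 kcal/mol, is lower than that on the substituted carbon at terminal nitrogen path, -30.9 kcal/mol. Last, a second look at the barriers, for you to set beside the gap you have already seen: the barrier in electronic energy above the separated molecules at B3LYP-D3(BJ)/def2-SVP in the gas phase on the substituted carbon at substituted nitrogen path, 7.5 kcal/mol, is lower than that on the substituted carbon at terminal nitrogen path, 14.0 kcal/mol.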